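`N#C[c:1]1[cH:7][cH:8]o[cH:3]1.C[C:5](c1ncco1)=[S:2]`

Bonds to make and break at C8, C5, C3 and S2: `N#C[c:1]1[cH:7][cH:8]o[cH:3]1.C[C:5](c1ncco1)=[S:2]>>C[C@:5]1(c2ncco2)[C@H:8]2O[C@H:3]([C:1](C#N)=[CH:7]2)[S:2]1`.

As drawn, from left to right, this step is a hetero-Diels-Alder reaction of a diene with a thiocarbonyl compound.

The left side holds two molecules. One is a furan, a five-membered ring with one oxygen, with a cyano group on C1. Its diene runs C3, C1, C7, C8 as drawn: C1-C3 and C8-C7 are the double bonds, and C7-C1 is the single bond between them. C3 and C8 are the diene's ends; both are bonded to the ring oxygen and each bears one hydrogen. The other molecule is a thioketone. Its C5 is double-bonded to S2, and S2 carries nothing else. C5 also bears a methyl group and an oxazole ring, attached through the ring carbon that stands between the ring nitrogen and the ring oxygen.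

The right side is one molecule. C8-C5 forms between one diene end and the thioketone carbon, and C3-S2 forms between the other diene end and the sulfur. C5-S2 drops to a single bond. C8-C7 and C1-C3 each drop to a single bond, and C7-C1 rises to a double bond, which now carries the cyano group at C1. The new six-membered ring consists of C5, C8, C7, C1, C3 and S2, and the former furan oxygen is a one-atom bridge between C8 and C3. C5, C8 and C3 are the three stereocentres of the product as drawn.

The class is one in which two molecules become one; both reaction energies are taken between the separate, relaxed molecules of the two sides, the reactant side's energy being taken off the product side's; geometries, harmonic frequencies and energies are all computed at B3LYP-D3(BJ)/def2-SVP in the gas phase. This step's reaction energy is -4.6 kcal/mol in electronic energy and -1.9 kcal/mol with zero-point energy: a correction of +2.7 kcal/mol. Zero-point energy is what vibrations hold even at absolute zero, and the correction is its change from the reactant side to the product side; one molecule made from two has more vibrations than the two had together. Over 30,156 computed steps of every class in which two molecules become one (up to 28 non-hydrogen atoms), the corrections centre on a median of +4.5 kcal/mol, with four in five between +3.4 kcal/mol and +5.6 kcal/mol; a step of an unknown class can go by the rule by the count of molecules: add 4.5 kcal/mol to its electronic reaction energy, with a margin of 1.1 kcal/mol. That margin comes from the classes counted, most of them cycloadditions, and holds less often outside them. Within the class, over 160 counted steps, the correction has its median at +3.9 kcal/mol; +3.1 kcal/mol to +4.7 kcal/mol holds four of five; this step lies under that range. The class's own rule puts the reaction energy with zero-point energy of a further step of the class at its electronic reaction energy plus 3.9 kcal/mol, margin 0.8 kcal/mol, that range's farthest reach from its median, which covers at least four in five of the counted steps; such a margin covers the correction alone and says nothing of how accurate either reaction energy is. Worked on this step, the rule by the count of molecules gives -0.1 kcal/mol; the calculation has -1.9 kcal/mol; the two lie 1.8 kcal/mol apart, outside the count's margin of 1.1 kcal/mol. By the class's rule the estimate is -4.6 kcal/mol plus 3.9 kcal/mol, or -0.7 kcal/mol: a gap of 1.2 kcal/mol to the computed -1.9 kcal/mol, outside that rule's margin of 0.8 kcal/mol; on this step the class's rule is the closer of the two.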